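I start with the groups that flank the bond between the rings. `c1[c:3](-[c:7]2nc3ccc([N+]([O-])=O)cc3[n:4][c:2]2-[c:8]2[c:6](OC)ccc[cH:5]2)c(ccc1)OC`, case A, is a quinoxaline with a nitro group on its fused benzene ring and a methoxyphenyl ring on each of its neighbouring carbons C2 and C7. The bond that turns is C2-C8. Of the four atoms beside the axis of case A, C7 bears an aryl ring, N4 is bare, C6 bears a methoxy group and C5 bears a hydrogen

`[n:14]1c2ccccc2[n:12]([c:9]1-[c:15]1[cH:16]cc(OC)c[c:11]1OC)-[c:10]1ccc(cc1)Cl`, case B, is a benzimidazole that carries a dimethoxyphenyl ring on C9 and a chlorophenyl ring on N12. The bond that turns is C9-C15, and the second methoxy group sits away from it, on the outer edge of the ring. Next to the axis of case B, N14 is bare, N12 bears an aryl ring, C16 bears a hydrogen and C11 bears a methoxy group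

`c1ccc[c:20](-[n:24]2c(c(Cl)n[c:23](Cl)[c:19]2-[c:18]2[cH:21]ccc[c:22]2[O:17]C)=O)c1`, case C, is a pyrazinone with a carbonyl group beside N24, a chlorine on each of two ring carbons, a methoxyphenyl ring on C19 and a phenyl ring on N24. The bond that turns is C18-C19. Around C18-C19 of case C, C23 bears a chlorine, N24 bears an aryl ring, C22 bears a methoxy group and C21 bears a hydrogen

In each the step is a rotation around the bond linking two aromatic rings, by way of the flat form. How do the barriers rank across these drawings? OrbMol v2 (a neural network potential) provided coordinates and energies.

Take the quinoxaline first, and keep an eye on its other methoxyphenyl ring, whose carbon C3 is bonded to C7. At the transition state C7 of case A faces C5 and N4 faces C6. At the saddle point the twist of one ring against the other of case A comes to 9°; it is about 55° in the first minimum and about 60° in the second minimum. Where C7 of case A passes C5, C3···H5 closes to 2.19 Å at the saddle.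

In the benzimidazole, the group to watch is the chlorophenyl ring, attached to N12 through C10. In the flat form of case B N12 lines up with C16, and N14 with C11. The twist about C9-C15 of case B moves from about 85° through 0° at the saddle point to about 85°. A turn about N12-C10 of case B comes with the motion. At the transition state, where N12 of case B meets C16, C10···H16 is down to 2.24 Å.

In the pyrazinone, watch the methoxy oxygen O17 on C22 and the phenyl ring attached to N24 through C20. Going through the plane brings C22 of case C past N24 and C21 past C23. At the transition state the angle between the two ring planes of case C comes to 13°; it is about 70° in the first minimum and about 70° in the second minimum. A turn about N24-C20 of case C comes with the motion. Where C22 of case C passes N24, O17···C20 closes to 2.52 Å in the transition structure.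

The potential was built to copy ωB97M-V/def2-TZVPD. Now for the energies, taken in the order of the drawings. The measure is gas-phase electronic energy, from the first minimum. The turn in the quinoxaline goes over a saddle point 14.3 kcal/mol above the start for case A. One starting conformer of each molecule was followed. The benzimidazole has a 7.1 kcal/mol barrier for case B, and the pyrazinone goes over a saddle point 28.3 kcal/mol above the start for case C.

For the end points, the second minimum of case A sits 1.8 kcal/mol above the first. The end of case B lies at 0.1 kcal/mol against the start, which counts as level. The end minus the start of case C is 0.0 kcal/mol, too little to call one the lower. Each molecule has one located transition state here, and others may exist. That gives us a single figure per drawing to set side by side. The barriers rise in the order case B, case A, case C. Keep the drawings open when you read that order, with a quinoxaline, a benzimidazole and a pyrazinone as the cores. The molecules differ in more than the groups beside the axis.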